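Read off the drawing `C/[CH:1]=[C:6](\CC#N)[O:8][B:4](C)C.C[CH:2]=[O:9]>>C[C@H:1]([C:6](CC#N)=[O:8])[C@@H:2](C)[O:9][B:4](C)C`, C1 carries a methyl group and one hydrogen, C6 carries a methylene group bearing the cyano group, and O8 links C6 to B4, which holds two methyl groups. As drawn, from left to right, this step is an aldol addition of a boron enolate to an aldehyde over a ring of six in which boron passes from the enolate's oxygen to the aldehyde's. The left side holds two molecules. The enolate `C/[CH:1]=[C:6](\CC#N)[O:8][B:4](C)C` has a carbon-carbon double bond between C1 and C6, drawn with a defined configuration. The aldehyde `C[CH:2]=[O:9]` has a methyl group and one hydrogen on C2, which is doubly bonded to O9. The right side holds one molecule, the ketone `C[B:4](C)[O:9][C@H:2](C)[C@H:1](C)[C:6](=[O:8])CC#N`, whose carbonyl carbon is C6 and whose carbonyl oxygen is O8. C1-C2 forms and joins the two molecules' carbon skeletons. B4-O9 forms as a new bond, and O8-B4 breaks. C1-C6 drops to a single bond, C6-O8 rises to a double bond, and O9-C2 drops to a single bond. In the product, C1 and C2 are neighbouring stereocentres, each drawn with a defined configuration; C2 bears O9, and O9 bears the boron atom with its two methyl groups. One set of geometries, optimised at B3LYP-D3(BJ)/def2-SVP, serves both levels; the energies are electronic, in the gas phase; reaction energies are differences between the separate, relaxed molecules of the two sides. This step's reaction energy reads -22.5 kcal/mol at B3LYP/def2-SVP and -30.7 kcal/mol at B3LYP-D3(BJ)/def2-SVP, a shift of -8.2 kcal/mol. In this class, with 54 steps counted, shifts run from -7.0 kcal/mol to -2.9 kcal/mol in eight cases of ten, with a median of -5.6 kcal/mol; this step, one of those counted, lies under that span. As to a further step of the class, take 5.6 kcal/mol off its reaction energy at B3LYP/def2-SVP to estimate the one at B3LYP-D3(BJ)/def2-SVP; the margin is 2.7 kcal/mol, that span's farthest reach from its median; what the margin covers is the shift's spread among the counted steps, not the error of either level. This step by the rule: -22.5 kcal/mol less 5.6 kcal/mol comes to -28.1 kcal/mol; the calculation at B3LYP-D3(BJ)/def2-SVP has -30.7 kcal/mol, 2.6 kcal/mol away, inside the margin; since the margin is the span's longer side, a step beyond the end nearer the median can still lie inside it.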